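The structures in `F[C:5]([CH:1]=[CH2:6])=[CH2:3].FC(F)[CH:9]=[O:7]>>FC(F)[C@@H:9]1[CH2:3][C:5](F)=[CH:1][CH2:6][O:7]1` put a fluorine on C5, an inner carbon of the chain C3, C5, C1, C6, and a difluoromethyl group on C9, the aldehyde carbon that carries O7. C3 and C6 are the methylene ends of that chain. C3 is bonded directly to C5, whereas C6 reaches C5 through C1. Two bonds form, C3-C9 and C6-O7, and they close a six-membered ring. In the drawn product C5-C1 rises to a double bond, while C3-C5, C1-C6 and C9-O7 each drop to a single bond. The step drawn here, read from left to right, is a hetero-Diels-Alder reaction of a diene with a heterodienophile.

The forecaster reasoned that the difluoromethyl group would pull electron density from C9 and lower the empty carbonyl orbital. It reasoned that the fluorine on C5 would donate weakly through a lone pair and would also withdraw inductively. The forecaster concluded that the two fluorinated groups would lower the barrier relative to an unsubstituted pair. It reasoned that the step would still be an uncatalysed thermal addition of neutral partners. For the overall energy, the forecaster reasoned that two pi bonds would be traded for two sigma bonds. It expected a clearly exothermic step, though it expected less release than in the all-carbon version, since a carbonyl pi bond should be strong.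

From here on, unless something else is named, an energy here is an electronic energy at ωB97M-V/def2-TZVP on geometries from B3LYP-D3(BJ)/def2-SVP in the gas phase and a barrier is counted from the separated molecules. On that convention the calculation arrives at a barrier that comes to 18.4 kcal/mol in electronic energy above the separated molecules at ωB97M-V/def2-TZVP//B3LYP-D3(BJ)/def2-SVP in the gas phase. The blind forecast of 20.0 kcal/mol for the barrier in electronic energy above the separated molecules at ωB97M-V/def2-TZVP//B3LYP-D3(BJ)/def2-SVP in the gas phase proved 1.6 kcal/mol too high, which counts as a hit.

That figure is one of several for the same saddle point. With zero-point energy included, the step has a barrier that comes to 20.5 kcal/mol in electronic energy with zero-point energy above the separated molecules at ωB97M-V/def2-TZVP//B3LYP-D3(BJ)/def2-SVP in the gas phase. Enthalpy brings a barrier that comes to 19.4 kcal/mol in enthalpy above the separated molecules at ωB97M-V/def2-TZVP//B3LYP-D3(BJ)/def2-SVP in the gas phase. The free energy of activation is the difference in Gibbs free energy between the saddle point and the separated reactants, at a stated temperature and standard state. In these terms the step has a barrier that comes to 34.0 kcal/mol in free energy (harmonic, 1 atm) above the separated molecules at ωB97M-V/def2-TZVP//B3LYP-D3(BJ)/def2-SVP in the gas phase. A change of standard state gives a barrier that comes to 32.1 kcal/mol in free energy (harmonic, 1 M) above the separated molecules at ωB97M-V/def2-TZVP//B3LYP-D3(BJ)/def2-SVP in the gas phase. The treatment of the low modes leads to a barrier that comes to 34.2 kcal/mol in free energy (low modes after Grimme, 1 atm) above the separated molecules at ωB97M-V/def2-TZVP//B3LYP-D3(BJ)/def2-SVP in the gas phase, and its counterpart for the other standard state is a barrier that comes to 32.3 kcal/mol in free energy (low modes after Grimme, 1 M) above the separated molecules at ωB97M-V/def2-TZVP//B3LYP-D3(BJ)/def2-SVP in the gas phase.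

The same geometries carry the comparison of levels, and with the saddle point and the minima on both sides kept as optimised at B3LYP-D3(BJ)/def2-SVP, the barrier in electronic energy above the separated molecules in the gas phase comes to 12.0 kcal/mol at B3LYP-D3(BJ)/def2-SVP, 16.8 kcal/mol at B3LYP-D3(BJ)/def2-TZVP, 10.0 kcal/mol at PBE0-D3(BJ)/def2-SVP and 18.4 kcal/mol at ωB97M-V/def2-TZVP. Taking the basis set first, set against B3LYP-D3(BJ)/def2-SVP, B3LYP-D3(BJ)/def2-TZVP//B3LYP-D3(BJ)/def2-SVP raises the barrier, counted from the separated molecules, by 4.8 kcal/mol; both barriers are in electronic energy in the gas phase. Taking the functional next, set against B3LYP-D3(BJ)/def2-SVP, PBE0-D3(BJ)/def2-SVP//B3LYP-D3(BJ)/def2-SVP lowers the barrier, counted from the separated molecules, by 2.0 kcal/mol; both barriers are in electronic energy in the gas phase.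

Continuum solvent comes last, with two models for each of two solvents. The barrier, counted from the separated molecules, moves by 0.6 kcal/mol on the way from the gas phase into a conductor-like polarizable continuum model of acetonitrile, at B3LYP-D3(BJ)/def2-SVP, in electronic energy: the two values count as about the same. With the second model, the barrier, counted from the separated molecules, moves by 0.1 kcal/mol on the way from the gas phase into the SMD (solvation model based on density) continuum model of acetonitrile, at B3LYP-D3(BJ)/def2-SVP, in electronic energy: the two values count as about the same. Turning to the other solvent, the barrier, counted from the separated molecules, moves by 0.3 kcal/mol on the way from the gas phase into a conductor-like polarizable continuum model of toluene, at B3LYP-D3(BJ)/def2-SVP, in electronic energy: the two values count as about the same. With its second model, the barrier, counted from the separated molecules, moves by 0.0 kcal/mol on the way from the gas phase into the SMD (solvation model based on density) continuum model of toluene, at B3LYP-D3(BJ)/def2-SVP, in electronic energy: the two values count as about the same.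

The path ends at the product `FC1=CCO[C@H](C(F)F)C1`. The step shows a -31.4 kcal/mol reaction energy in electronic energy between the minima at the two ends of the path at ωB97M-V/def2-TZVP//B3LYP-D3(BJ)/def2-SVP in the gas phase. The same minima give a -29.8 kcal/mol reaction energy in electronic energy between the minima at the two ends of the path at B3LYP-D3(BJ)/def2-SVP in the gas phase. The separated molecules give a -33.5 kcal/mol reaction energy in electronic energy between the separate, relaxed molecules of the two sides at ωB97M-V/def2-TZVP//B3LYP-D3(BJ)/def2-SVP in the gas phase. The blind forecast of -24.0 kcal/mol for the reaction energy in electronic energy between the separate, relaxed molecules of the two sides at ωB97M-V/def2-TZVP//B3LYP-D3(BJ)/def2-SVP in the gas phase proved 9.5 kcal/mol too high.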